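Look at the drawings before anything else. In `[CH2:8]=[CH:5]/[CH:4]=[CH:7]/OC` a methoxy group sits on C7, at one end of a chain of four carbons with two double bonds; in `[CH2:8]=[CH:5]/[CH:4]=[CH:7]/Cl` a chlorine sits on that very atom. The other end of the chain, C8, is a methylene end. The partner is `C/[CH:9]=[CH:2]/C#N` in both reactions, with the cyano group on C2 and a methyl group on C9. Which bonds must form? Two of them: C8-C9 and C7-C2, closing a ring of six atoms in an endo transition state. Around that ring, C4-C7, C8-C5 and C9-C2 each drop to a single bond, and C5-C4 rises to a double bond. So the one change stands directly on an atom that takes a new bond.

What would you expect from the structures alone? The forecaster reasoned that everything should hang on how well the diene donates into the cyano-bearing alkene. It expected the oxygen lone pair of the methoxy group to make a strong donor. The forecaster judged that chlorine would be a much weaker donor and would also pull density inductively. It concluded that the methoxy member would have the lower barrier, with a clear gap between a strong donor and a nearly neutral group.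

The level is ωB97M-V/def2-TZVP//B3LYP-D3(BJ)/def2-SVP in the gas phase and the energies are given in electronic energy, unless something else is named; a barrier is counted from the separated molecules. On the order of the two members, the blind forecast that the methoxy member would have the lower barrier holds: the barrier in electronic energy above the separated molecules at ωB97M-V/def2-TZVP//B3LYP-D3(BJ)/def2-SVP in the gas phase for the methoxy member, 19.9 kcal/mol, is lower than that for the chloro member, 21.6 kcal/mol. The blind forecast of 3.5 kcal/mol for the gap by which the methoxy member would lie below the other, both barriers taken in electronic energy above the separated molecules at ωB97M-V/def2-TZVP//B3LYP-D3(BJ)/def2-SVP in the gas phase, came out 1.8 kcal/mol too large, which counts as a hit. Change the methoxy group on C7 for a chlorine and the barrier in electronic energy above the separated molecules at ωB97M-V/def2-TZVP//B3LYP-D3(BJ)/def2-SVP in the gas phase of the chloro member lies 1.7 kcal/mol above that of the methoxy member.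

So what do the two transition states look like, bond by bond? Bond orders are Wiberg bond orders in the IAO basis, at B3LYP-D3(BJ)/def2-SVP. The bond to ask about is C7-C2, which closes at the atom carrying the changed group. The two members are about the same in the mean share of their change in bond order that the two forming bonds have made and the share of its change in bond order that C7-C2 has made, all at the transition state. Then take the other new bond, C8-C9, at the far end of the chain. How far has it come? The share of its change in bond order that C8-C9 has made at the transition state of the methoxy member, 49%, is larger than that at the transition state of the chloro member, 43%. How do the two forming bonds stand inside the methoxy member? At the transition state of the methoxy member, C7-C2 is less advanced than C8-C9. And how evenly do the two bonds change in each member? The synchronicity at the transition state of the chloro member, 0.81, is larger than that at the transition state of the methoxy member, 0.67. Where on the path do you stand at this point? The transition state is early in both members.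

Where does the step end? Each product is a ring of six carbons with one remaining double bond: `CO[C@@H]1C=CC[C@@H](C)[C@@H]1C#N` for methoxy and `C[C@H]1CC=C[C@H](Cl)[C@@H]1C#N` for chloro. The reaction energy in electronic energy between the separate, relaxed molecules of the two sides at ωB97M-V/def2-TZVP//B3LYP-D3(BJ)/def2-SVP in the gas phase for the methoxy member, -40.0 kcal/mol, is higher than that for the chloro member, -43.2 kcal/mol. Now set a second pair of barriers beside the first: the barrier in electronic energy above the separated molecules at B3LYP-D3(BJ)/def2-SVP in the gas phase for the chloro member, 15.4 kcal/mol, is higher than that for the methoxy member, 13.3 kcal/mol.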